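The bonds to be made and broken between labelled atoms are read from the drawn reaction `O=[C:6]=[CH:1]/[CH:3]=[CH:2]\[CH:8]=[CH:9]\c1ccccn1>>O=[C:6]1[CH:1]=[CH:3][CH:2]=[CH:8][C@@H:9]1c1ccccn1`. As drawn, from left to right, this step is a six-electron ring closure of a dienylketene to a cyclohexa-2,4-dienone. On the left stands the open chain `O=[C:6]=[CH:1]/[CH:3]=[CH:2]\[CH:8]=[CH:9]\c1ccccn1`, in which C6 is the ketene carbon, carrying the oxygen and a double bond to C1. Two carbon-carbon double bonds continue the chain beyond C1, namely C3-C2 and C8-C9, and C3-C2 is drawn cis, with C1 and C8 on one side of it. A pyridine ring stands on C9, the far end of the chain, attached through the ring carbon next to its nitrogen. On the right stands `O=[C:6]1[CH:1]=[CH:3][CH:2]=[CH:8][C@@H:9]1c1ccccn1`, a cyclic ketone with a six-membered all-carbon ring. C6-C9 is the one bond that forms, and none breaks. In the drawing, C6-C1 drops to a single bond, C1-C3 rises to a double bond, C3-C2 drops to a single bond, C2-C8 rises to a double bond, and C8-C9 drops to a single bond. C6 becomes the carbonyl carbon of the ring. C9 becomes a saturated ring carbon and a stereocentre, and the product is drawn as one enantiomer, with the pyridine ring on the carbon directly beside the carbonyl group. Geometries, harmonic frequencies and energies are all computed at B3LYP-D3(BJ)/def2-SVP in the gas phase; both reaction energies are differences between the reactant and the product, each at its lowest located minimum, product side less reactant side; in this class one molecule becomes another; 298.15 K, every species an ideal gas at 1 atm. In electronic energy the reaction energy is -16.8 kcal/mol, in free energy -13.7 kcal/mol: this step's correction comes to +3.1 kcal/mol. This correction is made of +0.9 kcal/mol in zero-point energy and thermal enthalpy and +2.2 kcal/mol in the entropy term. Over 14,077 computed steps of every class in which one molecule becomes another (up to 26 non-hydrogen atoms), 0.0 kcal/mol is the median correction, and from -1.7 kcal/mol to +2.8 kcal/mol lie four in five; where no class is known, nothing is added to the electronic reaction energy; keep a margin of 2.8 kcal/mol. +3.4 kcal/mol is the median correction of 127 counted steps of this one class; four in five of them lie from +2.6 kcal/mol to +4.3 kcal/mol; this step lies inside that range. On a further step of the class the estimate of the reaction energy in free energy is its electronic reaction energy plus 3.4 kcal/mol, give or take 0.9 kcal/mol, that range's farthest reach from its median; such a margin covers the correction alone and says nothing of how accurate either reaction energy is. On this step the coarser rule adds nothing: -16.8 kcal/mol against -13.7 kcal/mol computed, 3.1 kcal/mol apart, outside the coarser rule's margin of 2.8 kcal/mol. By the class's median, -16.8 kcal/mol plus 3.4 kcal/mol, the estimate for this step is -13.4 kcal/mol: a gap of 0.3 kcal/mol to the computed -13.7 kcal/mol, inside the class's margin of 0.9 kcal/mol; on this step the class's rule is the closer of the two.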